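On seeing `C[C:1]([O:2][C@@H:7]1[C@@H:4](N2CCCC2=O)c2c(OC1(C)C)cc([N+](=O)[O-])c(c2)N)=[O:3]>>C[C:1]([OH:3])=[O:2].[N+]([O-])(=O)c1cc2c([C:4](=[CH:7]C(O2)(C)C)N2CCCC2=O)cc1N`, the forecaster pictured O3 reaching across a cyclic array to take H4 from C4 with O2-C7 breaking in the same act. This is a loss of acetic acid from an acetate. In the reactant, C7 carries the acetate through O2, and its ring neighbour C4 carries H4, the nitrogen of the five-membered lactam and the benzene ring. As drawn, O3-H4 forms, and O2-C7 and C4-H4 break. In the products, C1-O3 becomes a single bond, C1-O2 rises to a double bond, and C7-C4 becomes double.

The forecaster reasoned that the trans ring substituents would put H4 on the same face as the acetate. C7 and the leaving carboxylate were expected to carry ion-pair character. C7 was thought to gain from being secondary. The forecaster argued that the ring oxygen on the neighbouring carbon would withdraw electrons and do little to stabilise positive charge at C7. The forecaster reasoned that H4 would be relatively activated on a benzylic carbon bearing the lactam nitrogen. It expected the new double bond to be conjugated with the arene and the amide nitrogen. The nitro-substituted ring should be electron-poor. These features together should bring the barrier somewhat below that of a plain secondary acetate. They should also carry the proton transfer slightly further along. The free energy correction should be small because the cyclic transition state would lose little entropy beyond a few frozen rotations. At the saddle point the O2-C7 bond was expected to be strongly stretched and the C4-H4 bond moderately stretched.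

A neural network potential named OrbMol v2 produced the energies and coordinates. The potential was trained to match ωB97M-V with def2-TZVPD. A small network taught on like steps at the potential's target DFT level adjusted the electronic energies and left the geometries unchanged. The scale is gas-phase free energy (1 atm, 298 K, low modes after Grimme), from the path's first minimum. This step has a barrier that comes to 40.1 kcal/mol, and the blind forecast of 41.0 kcal/mol for the barrier lay 0.9 kcal/mol too high. Its balance is a reaction energy that comes to -4.9 kcal/mol, between the two end minima, where the products stay together as one complex. The barrier belongs to a single starting conformer.

Now the structures. In the acetic acid of the products, the calculation shows O3-H4 measuring 0.99 Å at the path's product end, and the transition state shows O3-H4 of length 1.14 Å in the transition state. GFN2-xTB provided the bond orders, of Wiberg's kind. The saddle point carries an O3-H4 bond order of 0.54. Around the acetate carbon there stand a C1-O3 bond order of 1.37 and a C1-O2 bond order of 1.44. The ring bond between the two carbons shows a C7-C4 bond order of 1.24.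

The bond to the acetate oxygen comes next, with an O2-C7 bond order of 0.50. Its geometry runs from an O2-C7 distance of 1.43 Å at the reactant end to an O2-C7 distance of 1.80 Å at the saddle. The guess of 2.15 Å for O2-C7 turned out 0.35 Å too long.

The remaining bond, on the carbon that gives up its hydrogen, has a C4-H4 bond order of 0.28. Its geometry runs from a C4-H4 distance of 1.09 Å at the path's start to a C4-H4 distance of 1.50 Å at the saddle. On this stretch, the guess of 1.30 Å for C4-H4 ended up 0.20 Å too short. Not drawn is a hydrogen bond at the end, from the former H4 to a carbonyl oxygen. The thermal terms stem from the uncorrected potential.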